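The ring of atoms in which the bonds change in `C=CC[N+:2](=[CH2:8])[O-:5].Cl[C:3]#[CH:9]>>C=CC[N:2]1[CH2:8][CH:9]=[C:3](Cl)[O:5]1` is the ring of five at the saddle point: N2, C8, C9, C3 and O5. Three of these atoms come from the nitrone `C=CC[N+:2](=[CH2:8])[O-:5]`. There N2 carries a formal positive charge, a double bond to the methylene carbon C8, a single bond to O5 with its formal negative charge, and the allyl group. The other two atoms come from the alkyne `[CH:9]#[C:3]Cl`, in which C3 bears the chlorine, C9 bears the hydrogen, and a triple bond joins the two.

Reading across the arrow, the two ends of the nitrone's three-atom unit, C8 and O5, each find a new partner. The new bond C8-C9 joins the methylene carbon to the carbon that carries the hydrogen. The new bond O5-C3 joins the oxygen to the carbon that carries the chlorine. The allyl group stays on N2 and keeps its carbon-carbon double bond, outside the ring, as drawn.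

The product `C=CC[N:2]1[CH2:8][CH:9]=[C:3](Cl)[O:5]1` is a five-membered ring as drawn. Its nitrogen has three single bonds, to C8, to O5 and to the allyl group. The one double bond of the ring lies between C3 and C9, and the chlorine on C3 stands next to O5. N2-O5 is drawn as a single bond on both sides of the arrow. Two molecules enter and one leaves, and the formal charges of the nitrone are gone from the right-hand side.

No structure was relaxed in a solvent: each number there rests on single points at the gas-phase geometries and is set against the gas phase; energies are electronic, at B3LYP-D3(BJ)/def2-SVP, the barrier counted from the complex of the two partners; 0.5 kcal/mol or less counts as about the same. The calculation gives this ring closure a barrier of 11.1 kcal/mol in the gas phase. In acetonitrile the conductor-like model raises the barrier by 1.6 kcal/mol and SMD raises it by 0.4 kcal/mol: the second counts as about the same as in the gas phase. In toluene the conductor-like model raises the barrier by 0.9 kcal/mol and SMD leaves it unchanged to the tenth of a kcal/mol: the second counts as about the same as in the gas phase. Of the two solvents in the conductor-like model, acetonitrile gives the higher barrier, by 0.7 kcal/mol. Charges are IAO charges. The labelled atoms are N2, C8 and O5 of the nitrone and C3 and C9 of the alkyne: at them the bonds C8-C9 and O5-C3 form, C8-N2 drops to a single bond and C9-C3 drops to a double bond. Signs aside, the labelled atoms bear 0.24 e less charge at the transition state than at the reactant end of the path. Take 100 steps computed alike whose labelled atoms bear over 0.10 e less charge, signs aside, at the transition state: acetonitrile in the conductor-like model lowers the barrier in 31 of them, leaves it about the same in 36 and raises it in 33; this step is among the 33 with the higher barrier; in SMD acetonitrile leaves this step's barrier about the same.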